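Let us start with what is drawn. The reactant `C[C@H:4]1[CH:1]=[CH:6][CH2:5][N:8]=[N:9]1` is a six-membered ring. C4 carries a methyl group and a hydrogen, and it is bonded to N9 on one side and to the alkene carbon C1 on the other. C5 is a plain methylene, bonded to N8 and to the alkene carbon C6. N8 and N9 are joined by a double bond. For the ring to open into `[CH2:5]=[CH:6]/[CH:1]=[CH:4]/C` and `[N:8]#[N:9]`, C4-N9 breaks and C5-N8 breaks. Within the carbon chain, C4-C1 rises to a double bond, C6-C5 rises to a double bond, and C1-C6 drops to a single bond. We keep the whole step on the board as `C[C@H:4]1[CH:1]=[CH:6][CH2:5][N:8]=[N:9]1>>C/[CH:4]=[CH:1]/[CH:6]=[CH2:5].[N:8]#[N:9]`.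

What would one say with no computer at hand? The forecaster reasoned that the departing dinitrogen should govern both the barrier and the reaction energy. It reasoned that the azo unit would only need to tighten while the two carbon-nitrogen bonds stretch, so the climb should be easy for a ring opening of this type. The forecaster thought that the methyl group on C4 would take a little off the value for a bare ring. For the reaction energy, the forecaster argued that the two bonds given up should be weaker than what is gained in the nitrogen triple bond and the conjugated diene.

Now we need an energy, and a convention for it: unless something else is named, an energy here is an electronic energy at ωB97M-V/def2-TZVP on geometries from B3LYP-D3(BJ)/def2-SVP in the gas phase, and a barrier is counted from the reactant at its lowest located minimum. For the saddle point the calculation gives a barrier of 11.8 kcal/mol in electronic energy above the reactant at its lowest located minimum at ωB97M-V/def2-TZVP//B3LYP-D3(BJ)/def2-SVP in the gas phase. On the height of the climb, the blind forecast of 23.0 kcal/mol for the barrier in electronic energy above the reactant at its lowest located minimum at ωB97M-V/def2-TZVP//B3LYP-D3(BJ)/def2-SVP in the gas phase lies 11.2 kcal/mol over the calculated value. The blind forecast of -46.0 kcal/mol for the reaction energy in electronic energy between the separate, relaxed molecules of the two sides at ωB97M-V/def2-TZVP//B3LYP-D3(BJ)/def2-SVP in the gas phase lies 9.0 kcal/mol under the calculated value.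

From here we walk through the kinds of energy for the same saddle point. With the vibrational ground level included, going from electronic energy to electronic energy with zero-point energy at B3LYP-D3(BJ)/def2-SVP in the gas phase lowers the barrier, counted from the reactant at its lowest located minimum, by 1.7 kcal/mol. The enthalpy of activation is the enthalpy of the saddle point minus that of the reactant, with zero-point and thermal terms counted on both sides. For our ring we obtain a barrier of 10.4 kcal/mol in enthalpy above the reactant at its lowest located minimum at ωB97M-V/def2-TZVP//B3LYP-D3(BJ)/def2-SVP in the gas phase. The next line on the board is a barrier of 10.0 kcal/mol in free energy (harmonic, 1 atm) above the reactant at its lowest located minimum at ωB97M-V/def2-TZVP//B3LYP-D3(BJ)/def2-SVP in the gas phase. Changing the treatment of the low modes leaves us with a barrier of 10.0 kcal/mol in free energy (low modes after Grimme, 1 atm) above the reactant at its lowest located minimum at ωB97M-V/def2-TZVP//B3LYP-D3(BJ)/def2-SVP in the gas phase. With the other standard state we write down a barrier of 10.0 kcal/mol in free energy (low modes after Grimme, 1 M) above the reactant at its lowest located minimum at ωB97M-V/def2-TZVP//B3LYP-D3(BJ)/def2-SVP in the gas phase.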